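`[BH3-:3][NH3+:1].COc1cccc(/[CH:8]=[N:4]/C)c1>>[BH2:3][NH2:1].COc1cccc([CH2:8][NH:4]C)c1`

`[BH3-:3][NH3+:1].C/[CH:8]=[N:4]/C>>[BH2:3][NH2:1].C[CH2:8][NH:4]C`

Read from left to right, both reactions drawn here are of one class: each is a transfer of two hydrogens from an amine borane to an imine.

The two drawings differ at one position: the imine carbon C8 bears a 3-methoxyphenyl group in the 3-methoxyphenyl member and a methyl group in the methyl member. In the 3-methoxyphenyl member the methoxy group stands on the ring, meta to the ring carbon joined to C8. C8 also carries one hydrogen, and its double bond runs to N4, which bears a methyl group in both imines. The partner is the same molecule in both members: the amine borane, with B3 and N1 joined and three hydrogens on each, drawn with a formal negative charge on B3 and a formal positive charge on N1. In both reactions two bonds form and two break. H1 leaves N1, so the H1-N1 bond breaks, and the H1-N4 bond forms; H3 leaves B3, so the B3-H3 bond breaks, and the H3-C8 bond forms. The changed group sits directly on C8, an atom that gains a bond. C8-N4 drops to a single bond. The products are an uncharged molecule of B3 and N1, with two hydrogens left on each, and a secondary amine, in which N4 carries the former H1 and its methyl group and C8 carries the former H3, its original hydrogen and the varied group.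

Electronic energy and the gas phase apply to every barrier here; which barrier is the lower is said only for gaps over 1.0 kcal/mol; a barrier means, for both members, the height above the separated molecules; the geometries come from B3LYP-D3(BJ)/def2-SVP for both levels.

At B3LYP-D3(BJ)/def2-SVP the calculation gives 7.4 kcal/mol for the 3-methoxyphenyl member and 5.2 kcal/mol for the methyl member; the gap is 2.2 kcal/mol, and the lower barrier is the methyl member's.

At ωB97M-V/def2-TZVP, the 3-methoxyphenyl member has a barrier of 14.5 kcal/mol and the methyl member one of 12.7 kcal/mol: the two lie 1.8 kcal/mol apart, and the methyl member has the lower barrier.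

Set against B3LYP-D3(BJ)/def2-SVP, ωB97M-V/def2-TZVP moves the 3-methoxyphenyl member's barrier by +7.1 kcal/mol and the methyl member's by +7.5 kcal/mol: the gap (the methyl member's barrier less the 3-methoxyphenyl member's) goes from -2.2 kcal/mol to -1.8 kcal/mol and so moves by 0.4 kcal/mol.

With 77 pairs of 79 reactions of this class counted, a single barrier moves by a median of 7.5 kcal/mol, the gap of a pair by a median of 0.5 kcal/mol, signs left aside; eight of ten gaps stay within 1.2 kcal/mol; among the 45 pairs with a called gap at B3LYP-D3(BJ)/def2-SVP the order is the same at ωB97M-V/def2-TZVP for 35, the other way round for none and too close to call for 10; this pair is among those counted.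

For a further pair of this class, the gap at B3LYP-D3(BJ)/def2-SVP stands for the gap at ωB97M-V/def2-TZVP, give or take 1.2 kcal/mol in eight cases of ten; a barrier by itself moves by 7.5 kcal/mol in the median, at least twice as far as a gap (0.5 kcal/mol); these numbers leave aside how near either level comes to the truth.

The gap of this pair moves by 0.4 kcal/mol, which lies within the 1.2 kcal/mol that covers eight cases of ten; and the order stands: the lower barrier is the methyl member's at B3LYP-D3(BJ)/def2-SVP and at ωB97M-V/def2-TZVP.

How often such an estimate holds was counted on some computed cases of the class; for further cases it may hold less often.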